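`N#C[C:3]1=[CH:4][CH2:9][CH2:1]1>>N#C[C:3]([CH:4]=[CH2:9])=[CH2:1]`

`CC(C)(C)[C:3]1=[CH:4][CH2:9][CH2:1]1>>CC(C)(C)[C:3]([CH:4]=[CH2:9])=[CH2:1]`

Read from left to right, both reactions drawn here are of one class: each is an electrocyclic ring opening of a cyclobutene.

The single change between the two structures is the group on C3: a cyano group in the cyano member, a tert-butyl group in the tert-butyl member. The rest of the drawing is shared. Each reactant is a cyclobutene, a four-membered carbon ring holding one double bond. Going round the ring: C3, C4, C9, C1, and back to C3. C3 and C4 are the two alkene carbons, C9 and C1 the two methylene carbons. In both reactions C9-C1 breaks and the ring opens. C4-C3 drops to a single bond, while C9-C4 rises to a double bond and C3-C1 rises to a double bond. The group sits on C3, an end of the ring double bond and the neighbour of C1, which is one end of the breaking bond. Each product is an open chain, C1, C3, C4, C9, with two double bonds and the group still on C3.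

The geometries come from B3LYP-D3(BJ)/def2-SVP for both levels; which barrier is the lower is said only for gaps over 1.0 kcal/mol; the zero of both barriers is the reactant at its lowest located minimum; the numbers compared are electronic energies in the gas phase.

The cyano member comes to a barrier of 35.7 kcal/mol at B3LYP-D3(BJ)/def2-SVP, the tert-butyl member to one of 36.9 kcal/mol: the two lie 1.2 kcal/mol apart, and the cyano member has the lower barrier.

At ωB97M-V/def2-TZVP, the cyano member has a barrier of 37.2 kcal/mol and the tert-butyl member one of 38.8 kcal/mol; the cyano member's is the lower by 1.6 kcal/mol.

Between B3LYP-D3(BJ)/def2-SVP and ωB97M-V/def2-TZVP the two barriers move by +1.5 kcal/mol (the cyano member) and +1.9 kcal/mol (the tert-butyl member): the gap (the tert-butyl member's barrier less the cyano member's) goes from +1.2 kcal/mol to +1.6 kcal/mol and so moves by 0.4 kcal/mol.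

Over 177 counted pairs, made of 120 reactions of this class, a single barrier moves by a median of 2.3 kcal/mol, the gap of a pair by a median of 0.3 kcal/mol, signs left aside; eight of ten gaps keep within 1.1 kcal/mol; counted over the 110 pairs whose gap is called at B3LYP-D3(BJ)/def2-SVP: the same order at ωB97M-V/def2-TZVP in 99, the other order in none, too close to call in 11; the count holds this pair too.

When a further pair of the class is taken up, the estimate of the gap at ωB97M-V/def2-TZVP is the gap at B3LYP-D3(BJ)/def2-SVP, to within 1.1 kcal/mol in eight cases of ten; against a gap's 0.3 kcal/mol, a barrier's own median move is 2.3 kcal/mol: twice as much or more; these numbers are on the change of level alone, not on how true either level is.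

For this pair the gap's move is 0.4 kcal/mol: within the 1.1 kcal/mol of eight in ten; and the order stands: the lower barrier is the cyano member's at B3LYP-D3(BJ)/def2-SVP and at ωB97M-V/def2-TZVP.

How often such an estimate holds was counted on some computed cases of the class; for further cases it may hold less often.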